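How far does the barrier of `N[n:3]1[cH:11][cH:10][c:9]([NH2:1])[n:5][c:8]1=O>>[H]/[N:1]=[C:9](\[N:5]=[C:8]=O)[CH2:10]/[CH:11]=[N:3]/N` differ from one level of theory to the next?

Start with the bonds that have to change. C10-H1 forms, while N1-H1 and N3-C8 break. H1 leaves the amino nitrogen N1 and ends up on the ring carbon C10. The ring of the reactant holds six atoms: N3, C11, C10, C9, N5 and C8. Loss of N3-C8 opens it, and the product is a chain in which C8 holds only N5 and its oxygen. The amino group on N3 stays where it is. Along the way C9-N1 rises to a double bond. C8-N5 rises to a double bond as well, and N3-C11 does too. C9-N5 drops to a single bond, and C11-C10 drops to a single bond.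

The saddle point of this step has the reacting atoms in a ring of eight atoms. It was optimised at B3LYP-D3(BJ)/def2-SVP in gas phase, along with the minima on both sides, and every other level is a single point on those structures. How high is the barrier at the level of the geometry? What do the other two levels give? And what separates each of them from the geometry's own level?

Unless something else is named, an energy here is an electronic energy at B3LYP-D3(BJ)/def2-SVP in the gas phase, and a barrier is counted from the minimum at the reactant end of the path. The calculation starts the series with a barrier in electronic energy above the minimum at the reactant end of the path at B3LYP-D3(BJ)/def2-SVP in the gas phase that comes to 75.9 kcal/mol. With the dispersion term taken away, the same geometries yield a barrier in electronic energy above the minimum at the reactant end of the path at B3LYP/def2-SVP//B3LYP-D3(BJ)/def2-SVP in the gas phase that comes to 76.0 kcal/mol. The third level in the series brings a barrier in electronic energy above the minimum at the reactant end of the path at M06-2X/def2-TZVP//B3LYP-D3(BJ)/def2-SVP in the gas phase that comes to 79.4 kcal/mol.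

Now the reaction energies, in the same order of levels. The computed path from `Nc1ccn(N)c(=O)n1` to `[H]/N=C(/C/C=N/N)N=C=O` has a 29.6 kcal/mol reaction energy in electronic energy between the minima at the two ends of the path at B3LYP-D3(BJ)/def2-SVP in the gas phase. With the dispersion term taken away, the same geometries yield a 28.8 kcal/mol reaction energy in electronic energy between the minima at the two ends of the path at B3LYP/def2-SVP//B3LYP-D3(BJ)/def2-SVP in the gas phase. The third level brings a 29.5 kcal/mol reaction energy in electronic energy between the minima at the two ends of the path at M06-2X/def2-TZVP//B3LYP-D3(BJ)/def2-SVP in the gas phase.

Now the shifts against the level of the geometry. For the dispersion term, at B3LYP-D3(BJ)/def2-SVP, in electronic energy, the D3(BJ) dispersion term moves the barrier, counted from the minimum at the reactant end of the path, by 0.0 kcal/mol, which counts as about the same. For the third level, going from B3LYP-D3(BJ)/def2-SVP to M06-2X/def2-TZVP//B3LYP-D3(BJ)/def2-SVP, in electronic energy in the gas phase, raises the barrier, counted from the minimum at the reactant end of the path, by 3.5 kcal/mol.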